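In `[O:2]=[C:10]=[CH:9][C:4](=[O:3])F` the ketene carbon C10, doubly bonded to O2, is joined through C9 to C4, which bears a fluorine and the carbonyl oxygen O3. In `C[C:1](=[O:7])C(F)(F)F` the carbonyl carbon C1, doubly bonded to O7, carries a methyl group and a trifluoromethyl group. The reaction as drawn is `F[C:4]([CH:9]=[C:10]=[O:2])=[O:3].C[C:1](C(F)(F)F)=[O:7]>>C[C@:1]1(C(F)(F)F)[O:3][C:4](F)=[CH:9][C:10](=[O:2])[O:7]1`. As drawn, from left to right, this step is a [4+2] cycloaddition of an alpha-oxoketene with a carbonyl compound to a 1,3-dioxin-4-one. Two bonds form, O3-C1 and C10-O7. The product carries a six-membered ring. As drawn, C4-C9 rises to a double bond, while O3-C4, C9-C10 and C1-O7 each drop to a single bond.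

From the structures one would expect the central ketene carbon C10 to be strongly electrophilic and the ketone oxygen O7 to approach it first. The trifluoromethyl group should make O7 a poorer nucleophile. The fluorine on C4 should likewise make O3 a poorer donor. The forecaster reasoned that the cumulene should still react readily with a carbonyl partner, and that the electrophilic C1 should let the O3-C1 bond close easily. For the overall change, the forecaster reasoned that two sigma bonds would replace two pi bonds, one of them a weak cumulated pi bond. It expected the conjugated ester in the ring to add stabilisation, and it thought the fluorine and trifluoromethyl substituents would temper the gain. The forecaster concluded that the step should clearly release energy.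

What follows is electronic energy at ωB97M-V/def2-TZVP on geometries from B3LYP-D3(BJ)/def2-SVP in the gas phase wherever nothing else is named, with each barrier counted from the separated molecules. The calculation gives a 6.4 kcal/mol barrier in electronic energy above the separated molecules at ωB97M-V/def2-TZVP//B3LYP-D3(BJ)/def2-SVP in the gas phase. The blind forecast of 18.0 kcal/mol for the barrier in electronic energy above the separated molecules at ωB97M-V/def2-TZVP//B3LYP-D3(BJ)/def2-SVP in the gas phase lies 11.6 kcal/mol over the calculated value.

Zero-point energy is the vibrational energy that a molecule keeps even in its lowest vibrational state. With this term the saddle point carries an 8.2 kcal/mol barrier in electronic energy with zero-point energy above the separated molecules at ωB97M-V/def2-TZVP//B3LYP-D3(BJ)/def2-SVP in the gas phase. In enthalpy the same saddle point has a 7.3 kcal/mol barrier in enthalpy above the separated molecules at ωB97M-V/def2-TZVP//B3LYP-D3(BJ)/def2-SVP in the gas phase. In free energy the calculation arrives at a 22.6 kcal/mol barrier in free energy (harmonic, 1 atm) above the separated molecules at ωB97M-V/def2-TZVP//B3LYP-D3(BJ)/def2-SVP in the gas phase. A separate treatment of the low vibrational modes leads to a 22.7 kcal/mol barrier in free energy (low modes after Grimme, 1 atm) above the separated molecules at ωB97M-V/def2-TZVP//B3LYP-D3(BJ)/def2-SVP in the gas phase. The standard state comes next, and the harmonic treatment there yields a 20.7 kcal/mol barrier in free energy (harmonic, 1 M) above the separated molecules at ωB97M-V/def2-TZVP//B3LYP-D3(BJ)/def2-SVP in the gas phase. With the low modes treated apart, the figure is a 20.8 kcal/mol barrier in free energy (low modes after Grimme, 1 M) above the separated molecules at ωB97M-V/def2-TZVP//B3LYP-D3(BJ)/def2-SVP in the gas phase.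

The step has a reaction energy in electronic energy between the separate, relaxed molecules of the two sides at ωB97M-V/def2-TZVP//B3LYP-D3(BJ)/def2-SVP in the gas phase that comes to -16.5 kcal/mol. The blind forecast of -22.0 kcal/mol for the reaction energy in electronic energy between the separate, relaxed molecules of the two sides at ωB97M-V/def2-TZVP//B3LYP-D3(BJ)/def2-SVP in the gas phase lies 5.5 kcal/mol under the calculated value. The path shows a reaction energy in electronic energy between the minima at the two ends of the path at ωB97M-V/def2-TZVP//B3LYP-D3(BJ)/def2-SVP in the gas phase that comes to -10.5 kcal/mol. The geometry method returns a reaction energy in electronic energy between the minima at the two ends of the path at B3LYP-D3(BJ)/def2-SVP in the gas phase that comes to -10.2 kcal/mol.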